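Look at the groups around the reacting atoms in this reaction: `C[O:9][CH2:4][C:8](C)(N)[CH:6](C)C>>C[O:9][C:8](C)(N)[CH2:4][CH:6](C)C`. What changes in this step is this: a carbon-carbon bond forms, a carbon-oxygen bond forms, a carbon-carbon bond breaks and a carbon-oxygen bond breaks; the class of this step holds steps that start from one molecule, taken from two public data sets and computed anew, that share one pattern of such changes with it. For the class it counts which bonds change and which of them share an atom, nothing else in the molecule; no member has more than 10 non-hydrogen atoms.

What sits at these atoms in the reactant? You have an open chain that holds an ether and an amine. O9 is the ether oxygen, and it carries a methyl group and C4. C4 is a methylene carbon, bonded to O9 and to C8. C8 bears no hydrogen: its four neighbours are C4, C6, a methyl group and an amino group. C6 is a carbon with one hydrogen and two methyl groups, and with these it makes up an isopropyl group on C8.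

Which bonds change, then? C8-C6 breaks and C4-O9 breaks. C6-C4 forms and C8-O9 forms. Where are the reacting atoms at the saddle point? There you have a ring of four atoms: C4, O9, C8 and C6.

And what is new in the product? C8 now bears the methoxy group as well as the amino and methyl groups, and C4 now bears the isopropyl group.

The two barriers are taken from the minimum at the reactant end of the path; one level serves throughout, B3LYP-D3(BJ)/def2-SVP, for geometries and harmonic frequencies too; free energies are for an ideal gas at 1 atm, 298.15 K; in this class one molecule passes through the saddle point. A free energy of activation holds more than the electronic barrier: the changes in zero-point energy and thermal enthalpy, and the entropy change times minus the temperature. -6.5 kcal/mol: that is the correction of this step, whose barrier is 82.3 kcal/mol in electronic energy and 75.8 kcal/mol in free energy. In the 92 steps counted for this class the median correction is -4.9 kcal/mol, four in five from -6.5 kcal/mol to -2.4 kcal/mol; this step's correction lies at the lower end of that range. On a further step of the class take 4.9 kcal/mol off the electronic barrier and keep a margin of 2.5 kcal/mol: that held in at least four of five counted steps. Tried on this step: 82.3 kcal/mol with 4.9 kcal/mol taken off comes to 77.4 kcal/mol; the calculation gives 75.8 kcal/mol: 1.6 kcal/mol off, inside the margin.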